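`C[CH:2]=[N+:5]=[N-:1].c1cncc(C[C:8]#[CH:7])c1`

The bonds of this step change in a ring of five reacting atoms at the saddle point, C2, N5, N1, C7 and C8, and the reaction as drawn is `C[CH:2]=[N+:5]=[N-:1].c1cncc(C[C:8]#[CH:7])c1>>C[C@@H:2]1[N:5]=[N:1][CH:7]=[C:8]1Cc1cccnc1`. As drawn, from left to right, this step is a 1,3-dipolar cycloaddition of a diazo compound to an alkyne. In the diazo compound, C2 bears a methyl group and a hydrogen and is joined to N5, which is joined to the terminal N1. In the alkyne, C7 is the terminal carbon with its hydrogen, and C8 carries a methylene group that leads to a pyridine ring. Reading the two sides of the arrow, C2-C8 forms and N1-C7 forms, so two new bonds close a five-membered ring in the product. C2-N5 drops to a single bond. C8-C7, drawn triple on the left, stands double on the right.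

The saddle point and the minima on both sides were optimised at B3LYP-D3(BJ)/def2-SVP, and every other level below is a single point on those geometries. How high is the barrier at the optimisation level? What does each other level give on the same structures, what reaction energy belongs to each, and how far does each barrier lie from the one at the optimisation level?

The setting, unless another is named: electronic energy, B3LYP-D3(BJ)/def2-SVP, the gas phase, with a barrier measured from the separated molecules. The optimised structures yield a barrier of 10.2 kcal/mol above the separated molecules, in electronic energy at B3LYP-D3(BJ)/def2-SVP in the gas phase. The opening single point gives a barrier of 18.4 kcal/mol above the separated molecules, in electronic energy at B3LYP/def2-SVP//B3LYP-D3(BJ)/def2-SVP in the gas phase. Next in line stands a barrier of 12.7 kcal/mol above the separated molecules, in electronic energy at B3LYP-D3(BJ)/def2-TZVP//B3LYP-D3(BJ)/def2-SVP in the gas phase. The following two single points return a barrier of 12.0 kcal/mol above the separated molecules, in electronic energy at M06-2X/6-31G(d)//B3LYP-D3(BJ)/def2-SVP in the gas phase and a barrier of 15.3 kcal/mol above the separated molecules, in electronic energy at M06-2X/def2-TZVP//B3LYP-D3(BJ)/def2-SVP in the gas phase. The last level in this set gives a barrier of 13.6 kcal/mol above the separated molecules, in electronic energy at ωB97X-D/6-311+G(d,p)//B3LYP-D3(BJ)/def2-SVP in the gas phase.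

Now the product side of the step. The optimisation level itself gives a reaction energy of -57.2 kcal/mol between the separate, relaxed molecules of the two sides, in electronic energy at B3LYP-D3(BJ)/def2-SVP in the gas phase. The single points on those minima return a reaction energy of -49.9 kcal/mol between the separate, relaxed molecules of the two sides, in electronic energy at B3LYP/def2-SVP//B3LYP-D3(BJ)/def2-SVP in the gas phase and a reaction energy of -52.3 kcal/mol between the separate, relaxed molecules of the two sides, in electronic energy at B3LYP-D3(BJ)/def2-TZVP//B3LYP-D3(BJ)/def2-SVP in the gas phase. The next pair comes to a reaction energy of -62.5 kcal/mol between the separate, relaxed molecules of the two sides, in electronic energy at M06-2X/6-31G(d)//B3LYP-D3(BJ)/def2-SVP in the gas phase and a reaction energy of -54.5 kcal/mol between the separate, relaxed molecules of the two sides, in electronic energy at M06-2X/def2-TZVP//B3LYP-D3(BJ)/def2-SVP in the gas phase. The set closes with a reaction energy of -60.7 kcal/mol between the separate, relaxed molecules of the two sides, in electronic energy at ωB97X-D/6-311+G(d,p)//B3LYP-D3(BJ)/def2-SVP in the gas phase.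

What remains is the distance of each barrier from the optimisation level, taken in the same sequence. To begin, from B3LYP-D3(BJ)/def2-SVP to B3LYP/def2-SVP//B3LYP-D3(BJ)/def2-SVP the barrier, counted from the separated molecules, rises by 8.2 kcal/mol; both barriers are in electronic energy in the gas phase. Next, from B3LYP-D3(BJ)/def2-SVP to B3LYP-D3(BJ)/def2-TZVP//B3LYP-D3(BJ)/def2-SVP the barrier, counted from the separated molecules, rises by 2.5 kcal/mol; both barriers are in electronic energy in the gas phase. In the third case, from B3LYP-D3(BJ)/def2-SVP to M06-2X/6-31G(d)//B3LYP-D3(BJ)/def2-SVP the barrier, counted from the separated molecules, rises by 1.8 kcal/mol; both barriers are in electronic energy in the gas phase. In the fourth, from B3LYP-D3(BJ)/def2-SVP to M06-2X/def2-TZVP//B3LYP-D3(BJ)/def2-SVP the barrier, counted from the separated molecules, rises by 5.1 kcal/mol; both barriers are in electronic energy in the gas phase. Finally, from B3LYP-D3(BJ)/def2-SVP to ωB97X-D/6-311+G(d,p)//B3LYP-D3(BJ)/def2-SVP the barrier, counted from the separated molecules, rises by 3.4 kcal/mol; both barriers are in electronic energy in the gas phase.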